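`C[N+:7]([B-:4](F)(F)[CH2:1][C:2](c1cccc(C#N)c1)=[CH2:6])=[CH2:3]>>C[N:7]([B:4](F)F)[CH2:3][CH2:6][C:2](c1cccc(C#N)c1)=[CH2:1]`

`COC(=O)C[C:2](=[CH2:6])[CH2:1][B-:4](F)(F)[N+:7](C)=[CH2:3]>>COC(=O)C[C:2]([CH2:6][CH2:3][N:7](C)[B:4](F)F)=[CH2:1]`

Each of the two reactions drawn here, read from left to right, is a transfer of the allyl group from boron to the imine carbon within the adduct of an allylborane with an imine, over a ring of six, giving an aminoborane.

Both the 3-cyanophenyl member and the (methoxycarbonyl)methyl member share one reacting core. Boron atom B4 carries two fluorine atoms and the methylene carbon C1. It is bonded to N7, with the formal negative charge on B4 and the formal positive charge on N7. N7 also carries a methyl group and is doubly bonded to C3, the imine carbon. C1 is joined to C2, and C2 is doubly bonded to the terminal methylene carbon C6. The six ring atoms, in sequence, are B4, C1, C2, C6, C3 and N7. In both members, C6-C3 forms and C1-B4 breaks. C2-C1 rises to a double bond, while C6-C2 and N7-C3 each drop to a single bond. The one group that is changed stands on C2. In the 3-cyanophenyl member, it is a benzene ring bonded to C2 through a ring carbon, with the cyano group at the meta position. In the (methoxycarbonyl)methyl member, it is a methylene carbon bonded to C2 and bearing a methyl ester. C2 forms and breaks no bond of its own and stands directly between C1 and C6, the carbon atoms of the bonds that break and form. Each product is a neutral aminoborane: N7 carries the methyl group, the boron atom B4 with its two fluorine atoms, and the carbon chain that starts at C3. C1 is a terminal methylene carbon in the product, doubly bonded to C2, which still bears the changed group.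

The barriers are given in electronic energy, in the gas phase; no lower barrier is named where the two lie within 1.0 kcal/mol; for either member a barrier is the height above the reactant at its lowest located minimum; the geometries come from B3LYP-D3(BJ)/def2-SVP for both levels. For the 3-cyanophenyl member the barrier at B3LYP-D3(BJ)/def2-SVP is 4.7 kcal/mol, for the (methoxycarbonyl)methyl member it is 6.6 kcal/mol, a gap of 1.9 kcal/mol with the 3-cyanophenyl member as the lower. The barriers at ωB97M-V/def2-TZVP are 8.9 kcal/mol for the 3-cyanophenyl member and 10.0 kcal/mol for the (methoxycarbonyl)methyl member; between the two lies a gap of 1.1 kcal/mol, the 3-cyanophenyl member being the lower. Between B3LYP-D3(BJ)/def2-SVP and ωB97M-V/def2-TZVP the two barriers move by +4.2 kcal/mol (the 3-cyanophenyl member) and +3.4 kcal/mol (the (methoxycarbonyl)methyl member); taken as the (methoxycarbonyl)methyl member's barrier less the 3-cyanophenyl member's, the gap is +1.9 kcal/mol at B3LYP-D3(BJ)/def2-SVP and +1.1 kcal/mol at ωB97M-V/def2-TZVP, a move of 0.8 kcal/mol. Across 182 counted pairs of 134 reactions in this class, by size, the median move is 4.0 kcal/mol for a barrier and 0.5 kcal/mol for a gap, and eight gaps of ten move by 0.9 kcal/mol or less; of the 117 pairs whose gap is called at B3LYP-D3(BJ)/def2-SVP, the order at ωB97M-V/def2-TZVP is the same in 112, the reverse in none and too close to call in 5; this pair is among those counted. If a further pair of this class is in question, take the gap at B3LYP-D3(BJ)/def2-SVP as the estimate of the gap at ωB97M-V/def2-TZVP, usually to within 0.9 kcal/mol; a barrier by itself moves by 4.0 kcal/mol in the median, at least twice as far as a gap (0.5 kcal/mol); these numbers leave aside how near either level comes to the truth. With 0.8 kcal/mol, the move of this pair's gap lies within the allowance of 0.9 kcal/mol; the order of the two holds, with the 3-cyanophenyl member the lower at B3LYP-D3(BJ)/def2-SVP as at ωB97M-V/def2-TZVP.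

How often such an estimate holds was counted on some computed cases of the class; for further cases it may hold less often.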